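A: Start with the drawing: `C[C:2]([CH3:4])=[C:7](C)[CH-:8][N+:6]#[C:9]c1ccco1>>C[C:2](=[CH2:4])/[C:7](C)=[CH:8]\[N:6]=[CH:9]\c1ccco1`.

B: What stands on the reacting atoms?

A: H4 is bonded to C4, a methyl carbon on C2, and C2 carries another methyl group. C2 is double-bonded to C7, which has its own methyl group and is joined to C8. C8 bears the formal negative charge and N6 the formal positive one. C9, at the end of the triple bond to N6, carries the furan ring.

B: And what happens to them?

A: The step drawn here, read from left to right, is a [1,6] shift of hydrogen from a methyl group, cis to the dipole on the far carbon of the vinyl group, to the nitrile carbon of a C-vinyl nitrile ylide, giving a 2-azatriene.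

B: Then H4-C4 breaks and H4-C9 forms. C4-C2 rises to a double bond, C2-C7 drops to a single bond, C7-C8 rises to a double bond and N6-C9 drops to a double bond. How high is the barrier, and is that one number or several?

A: One convention first: unless something else is named, an energy here is an electronic energy at ωB97M-V/def2-TZVP on geometries from B3LYP-D3(BJ)/def2-SVP in the gas phase and a barrier is counted from the reactant at its lowest located minimum. The step has a 15.7 kcal/mol barrier at ωB97M-V/def2-TZVP//B3LYP-D3(BJ)/def2-SVP in the gas phase, in electronic energy, above the reactant at its lowest located minimum.

B: Now count the vibrations.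

A: That gives a 13.5 kcal/mol barrier at ωB97M-V/def2-TZVP//B3LYP-D3(BJ)/def2-SVP in the gas phase, in electronic energy with zero-point energy, above the reactant at its lowest located minimum.

B: And enthalpy?

A: The calculation has a 12.5 kcal/mol barrier at ωB97M-V/def2-TZVP//B3LYP-D3(BJ)/def2-SVP in the gas phase, in enthalpy, above the reactant at its lowest located minimum.

B: What is the free energy of activation, exactly?

A: It is what separates the saddle point from the reactant once the thermal terms of both are counted at a stated temperature and standard state. For this step it comes out as a 15.5 kcal/mol barrier at ωB97M-V/def2-TZVP//B3LYP-D3(BJ)/def2-SVP in the gas phase, in free energy (harmonic, 1 atm), above the reactant at its lowest located minimum.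

B: And with another treatment of the low modes?

A: Treating them after Grimme brings a 14.7 kcal/mol barrier at ωB97M-V/def2-TZVP//B3LYP-D3(BJ)/def2-SVP in the gas phase, in free energy (low modes after Grimme, 1 atm), above the reactant at its lowest located minimum.

B: What if the standard state changes?

A: The harmonic treatment then shows a 15.5 kcal/mol barrier at ωB97M-V/def2-TZVP//B3LYP-D3(BJ)/def2-SVP in the gas phase, in free energy (harmonic, 1 M), above the reactant at its lowest located minimum. The treatment after Grimme shows a 14.7 kcal/mol barrier at ωB97M-V/def2-TZVP//B3LYP-D3(BJ)/def2-SVP in the gas phase, in free energy (low modes after Grimme, 1 M), above the reactant at its lowest located minimum.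

B: What do other levels give on the same geometries?

A: One set of structures, the saddle point and the minima on both sides as optimised at B3LYP-D3(BJ)/def2-SVP, gives a barrier in electronic energy above the reactant at its lowest located minimum in the gas phase of 12.5 kcal/mol at B3LYP-D3(BJ)/def2-SVP, 14.0 kcal/mol at B3LYP-D3(BJ)/def2-TZVP, 13.3 kcal/mol at ωB97X-D/def2-SVP and 15.7 kcal/mol at ωB97M-V/def2-TZVP.

B: And each one against the level of the geometries?

A: Set against B3LYP-D3(BJ)/def2-SVP, B3LYP-D3(BJ)/def2-TZVP//B3LYP-D3(BJ)/def2-SVP raises the barrier, counted from the reactant at its lowest located minimum, by 1.5 kcal/mol; both barriers are in electronic energy in the gas phase. Set against B3LYP-D3(BJ)/def2-SVP, ωB97X-D/def2-SVP//B3LYP-D3(BJ)/def2-SVP moves the barrier, counted from the reactant at its lowest located minimum, by 0.8 kcal/mol: the two values count as about the same; both barriers are in electronic energy in the gas phase.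

B: Where does the step lead?

A: The step shows a reaction energy of -20.0 kcal/mol at B3LYP-D3(BJ)/def2-SVP in the gas phase, in electronic energy, between the minima at the two ends of the path. The step has a reaction energy of -24.9 kcal/mol at ωB97M-V/def2-TZVP//B3LYP-D3(BJ)/def2-SVP in the gas phase, in electronic energy, between the minima at the two ends of the path.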